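`CO[C:3](C)=[C:1]=O.C[CH:9]=[O:4]>>CO[C@:3]1(C)[C:1](=O)[O:4][C@@H:9]1C`

`CC(C)[C:3](C)=[C:1]=O.C[CH:9]=[O:4]>>CC(C)[C@@:3]1(C)[C:1](=O)[O:4][C@H:9]1C`

As drawn, from left to right, either reaction is a [2+2] cycloaddition of a ketene with a carbonyl compound to a beta-lactone.

The one change between the two drawings is the group on C3: the methoxy member has a methoxy group there, the isopropyl member an isopropyl group. Everything else is shared. In both, the ketene is a short chain: C3 is doubly bonded to C1, and C1 is doubly bonded to an oxygen. C3 also bears a methyl group. The partner in both is acetaldehyde, whose carbonyl carbon C9 holds a hydrogen and a methyl group and is doubly bonded to O4. Two bonds form: C3-C9 and C1-O4. No atom leaves either molecule, and no two bonded atoms come apart. C3-C1 drops to a single bond, and C9-O4 drops to a single bond. The changed group stands directly on C3, an atom that takes one of the new bonds. The methoxy group is attached there through its oxygen, the isopropyl group through its branching carbon. Each product holds one four-membered ring with one oxygen in it. That ring runs C3, C1, O4, C9 and back to C3. C1 keeps its carbonyl oxygen outside the ring. C3 now holds the methyl group and the changed group, and C9 holds its hydrogen and its methyl group.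

The barriers are told at B3LYP-D3(BJ)/def2-SVP, in the gas phase, all of them; a barrier means, for both members, the height above the separated molecules; a gap is called only where it is larger than 1.0 kcal/mol; each structure is optimised at B3LYP-D3(BJ)/def2-SVP, and the harmonic frequencies are computed on it at the same level; for the free energies every molecule counts as an ideal gas at 1 atm and 298.15 K; two freely moving molecules have become one body at the saddle point, which trades translation and rotation for vibration, and the free energy counts this trade where the electronic energy does not.

For the methoxy member the barrier in electronic energy is 13.0 kcal/mol, for the isopropyl member it is 22.3 kcal/mol: the methoxy member has the lower one, by 9.3 kcal/mol.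

In free energy the calculation gives 27.2 kcal/mol for the methoxy member and 37.5 kcal/mol for the isopropyl member: the two lie 10.3 kcal/mol apart, and the methoxy member has the lower barrier.

From electronic energy to free energy the methoxy member's barrier moves by +14.2 kcal/mol and the isopropyl member's by +15.2 kcal/mol: the gap (the isopropyl member's barrier less the methoxy member's) goes from +9.3 kcal/mol to +10.3 kcal/mol and so moves by 1.0 kcal/mol.

Taking the counted pairs of the class together, 461 pairs of 357 reactions, a barrier's move has a median size of 14.1 kcal/mol, a gap's move one of 0.3 kcal/mol, and eight of ten gaps move by no more than 0.8 kcal/mol; where the gap is called in electronic energy, in 338 pairs, the order holds in free energy in 325, turns in none and is too close to call in 13; the count holds this pair too.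

With a further pair of the class in view, the gap in free energy is estimated as the gap in electronic energy, plus or minus 0.8 kcal/mol in eight cases of ten; against a gap's 0.3 kcal/mol, a barrier's own median move is 14.1 kcal/mol: twice as much or more; the 0.8 kcal/mol comes from the spread of the gaps' moves and holds nothing of the error of the harmonic treatment.

The gap of this pair moves by 1.0 kcal/mol, which lies beyond the 0.8 kcal/mol of eight in ten; and the order stands: the lower barrier is the methoxy member's in electronic energy and in free energy.

How often such an estimate holds was counted on some computed cases of the class; for further cases it may hold less often.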